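`C[C:4](=O)[O:8]/[C:2](C)=[CH:7]\[C:1](c1cccc(C#N)c1)=[O:5]`

O5-C4 forms and O8-C4 breaks: the acetyl carbon C4 parts from the enol oxygen O8 and bonds to the ketone oxygen O5, in the reaction `C[C:4](=O)[O:8]/[C:2](C)=[CH:7]\[C:1](c1cccc(C#N)c1)=[O:5]>>C[C:4](=O)[O:5]/[C:1](c1cccc(C#N)c1)=[CH:7]\[C:2](C)=[O:8]`. The reactant, `CC(=O)O/C(C)=C\C(=O)c1cccc(C#N)c1`, is an enol acetate, and its labelled form, `C[C:4](=O)[O:8]/[C:2](C)=[CH:7]\[C:1](c1cccc(C#N)c1)=[O:5]`, shows how the reacting atoms are connected. O8 links C4 to the enol carbon C2. C2 carries a methyl group and is double-bonded to C7, which bears one hydrogen. C7 is joined by a single bond to C1, the carbonyl carbon of an aryl ketone, and O5 is the oxygen of that carbonyl group. The aryl group on C1 is a phenyl ring with a cyano group at the meta position. C4 itself carries a methyl group and a carbonyl oxygen, and that oxygen bears no label. The atoms O5, C1, C7, C2 and O8 form a chain of five atoms with an oxygen at each end, and C4 passes from one end of this chain to the other.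

The bonds along the chain change in the same step. C1-C7 rises to a double bond, and C2-O8 rises to a double bond. O5-C1 drops to a single bond, and C7-C2 drops to a single bond.

The product, `CC(=O)/C=C(\OC(C)=O)c1cccc(C#N)c1`, labelled `C[C:4](=O)[O:5]/[C:1](c1cccc(C#N)c1)=[CH:7]\[C:2](C)=[O:8]`, is again an enol acetate, now with O5 as its ester oxygen. C1 has become the enol carbon and keeps the aryl ring, with the cyano group at its meta position. C2 has become the carbonyl carbon of a methyl ketone, with O8 as its oxygen and its methyl group in place. C7, with its one hydrogen, still stands between C1 and C2. The acetyl group, with its methyl group and carbonyl oxygen intact, now sits on O5.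

As drawn, this reaction is a 1,5-shift of an acyl group between the two oxygens of an enol ester of a 1,3-dicarbonyl compound; a card of that class is counted over 35 such reactions that we have computed ourselves, each with a path that joins its two ends; all of them start from an enol formate, acetate or other ester formed at the acetyl group of a 1,3-diketone, or an enol acetate formed at the formyl group of a 3-oxoaldehyde, and have 14 to 23 non-hydrogen atoms in all; of this reaction the same holds, and the card was counted without it. The level is ωB97M-V/def2-TZVP//B3LYP-D3(BJ)/def2-SVP in the gas phase, the energies are electronic, and a barrier counts from the minimum at the reactant end of the path. From 12.4 kcal/mol to 16.6 kcal/mol run the middle eight tenths of the card's barriers; their median, 14.5 kcal/mol, is what the card estimates for this reaction. How far such an estimate carries, the members show: left out in turn and given the median of the others, they are missed by 1.1 kcal/mol on the mean; for 77% of them the estimate lies within two kcal/mol. For this reaction the calculation gives a barrier of 13.9 kcal/mol. This barrier lies inside the span in which eight of ten of the card's barriers lie. At 0.6 kcal/mol too high, the estimate's miss is about as large as the card's mean error of 1.1 kcal/mol. At the saddle point, for O5-C4 eight of ten of the card's reactions have 1.67 Å to 1.78 Å; their median, the estimate, is 1.75 Å, and the calculation gives 1.75 Å, 0.00 Å from it; for O8-C4 eight of ten of the card's reactions have 1.68 Å to 1.80 Å; their median, the estimate, is 1.76 Å, and the calculation gives 1.76 Å, 0.00 Å from it. Judged by how far the bond changes have come, the transition state is central.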